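How far does the barrier of this step differ from one level of theory to the next?

Let us start with the bonds, reading the step as drawn: `[CH:3]#[N+:7][NH-:2].Clc1ccccc1C[C:4]#[CH:1]>>Clc1ccccc1C[c:4]1[nH:2][n:7][cH:3][cH:1]1`. Two bonds have to be made, C3-C1 and N2-C4. No bond in the drawing has to break outright. The triple bond C3-N7 drops to a double bond, and the triple bond C1-C4 drops to a double bond as well. In `[CH:3]#[N+:7][NH-:2]`, N7 carries a formal positive charge and N2 a formal negative one, and in the product `Clc1ccccc1C[c:4]1[cH:1][cH:3][n:7][nH:2]1` both charges are gone. The alkyne `[CH:1]#[C:4]Cc1ccccc1Cl` brings C1, which bears a hydrogen, and C4, which bears the methylene link to the chlorinated benzene ring. The two new bonds close a five-membered ring of N2, N7, C3, C1 and C4.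

As drawn, from left to right, this step is a 1,3-dipolar cycloaddition of a nitrile imine to an alkyne.

On the way, the reacting atoms form a ring of five atoms at the saddle point. That saddle point and the minima on both sides were optimised at B3LYP-D3(BJ)/def2-SVP. The levels M06-2X/def2-TZVP and ωB97X-D/def2-TZVP are single points on those geometries. What does each of these two levels do to the barrier? And how high is the barrier at each of the three?

We need a convention before any number: unless something else is named, an energy here is an electronic energy at B3LYP-D3(BJ)/def2-SVP in the gas phase and a barrier is counted from the separated molecules.

Take the first of the two single-point levels. In electronic energy in the gas phase, the change from B3LYP-D3(BJ)/def2-SVP to M06-2X/def2-TZVP//B3LYP-D3(BJ)/def2-SVP raises the barrier, counted from the separated molecules, by 4.7 kcal/mol. Now take the second. In electronic energy in the gas phase, the change from B3LYP-D3(BJ)/def2-SVP to ωB97X-D/def2-TZVP//B3LYP-D3(BJ)/def2-SVP raises the barrier, counted from the separated molecules, by 4.6 kcal/mol.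

Those are differences, and the barriers themselves come next, in the same order. For the level of the geometry, the calculation gives a barrier that comes to 6.9 kcal/mol above the separated molecules, in electronic energy at B3LYP-D3(BJ)/def2-SVP in the gas phase. The first single point yields a barrier that comes to 11.6 kcal/mol above the separated molecules, in electronic energy at M06-2X/def2-TZVP//B3LYP-D3(BJ)/def2-SVP in the gas phase. The second one yields a barrier that comes to 11.5 kcal/mol above the separated molecules, in electronic energy at ωB97X-D/def2-TZVP//B3LYP-D3(BJ)/def2-SVP in the gas phase.

How much energy lies between the two sides of the drawing? The computed answer begins with a reaction energy that comes to -112.1 kcal/mol between the separate, relaxed molecules of the two sides, in electronic energy at B3LYP-D3(BJ)/def2-SVP in the gas phase. Next comes a reaction energy that comes to -108.3 kcal/mol between the separate, relaxed molecules of the two sides, in electronic energy at M06-2X/def2-TZVP//B3LYP-D3(BJ)/def2-SVP in the gas phase. The third entry is a reaction energy that comes to -111.6 kcal/mol between the separate, relaxed molecules of the two sides, in electronic energy at ωB97X-D/def2-TZVP//B3LYP-D3(BJ)/def2-SVP in the gas phase.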